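`Fc1ccccc1[C:5]#[N+:9][O-:3].COC[C:8]#[CH:6]`

Start with what is on the page before thinking about any energies. Both reactions share the nitrile oxide `[O-:3][N+:9]#[C:5]c1ccccc1F`. Its C5 carries a fluorophenyl ring, with the fluorine on the ring carbon next to the one bonded to C5. C5 is triple-bonded to N9, and N9 carries O3. The partner is a terminal alkyne with a hydrogen on C6 and the varied group on C8. The methoxymethyl member is drawn as `Fc1ccccc1[C:5]#[N+:9][O-:3].COC[C:8]#[CH:6]>>COC[c:8]1[c:5](-c2ccccc2F)[n:9][o:3][cH:6]1`, and the cyclopropyl member as `Fc1ccccc1[C:5]#[N+:9][O-:3].C1CC1[C:8]#[CH:6]>>Fc1ccccc1-[c:5]1[n:9][o:3][cH:6][c:8]1C1CC1`. In each reaction C5-C8 forms and O3-C6 forms. The product has a new ring of five atoms.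

The one change sits on C8, an atom that gains a bond. The cyclopropyl ring is attached straight to C8, and in the methoxymethyl member a saturated carbon stands between C8 and the ether oxygen.

The forecaster reasoned that the bent ring bonds of the cyclopropyl group would conjugate with the triple bond. That should make this alkyne a better electron donor toward the nitrile oxide. The forecaster thought that the ether oxygen would act only inductively and leave its alkyne a slightly poorer donor. The forecaster expected the cyclopropyl member to have the lower barrier and committed to a size for the gap.

The setting, unless another is named: electronic energy, ωB97M-V/def2-TZVP//B3LYP-D3(BJ)/def2-SVP, the gas phase, with a barrier measured from the separated molecules. The blind forecast that the cyclopropyl member would have the lower barrier does not hold: the barrier in electronic energy above the separated molecules at ωB97M-V/def2-TZVP//B3LYP-D3(BJ)/def2-SVP in the gas phase for the methoxymethyl member, 13.4 kcal/mol, is lower than that for the cyclopropyl member, 15.3 kcal/mol. On the size of the gap, the blind forecast of 1.0 kcal/mol for the gap by which the cyclopropyl member would lie below the other, both barriers taken in electronic energy above the separated molecules at ωB97M-V/def2-TZVP//B3LYP-D3(BJ)/def2-SVP in the gas phase, came out 2.9 kcal/mol too large. Going from the methoxymethyl group to the cyclopropyl group on C8, the barrier in electronic energy above the separated molecules at ωB97M-V/def2-TZVP//B3LYP-D3(BJ)/def2-SVP in the gas phase of the cyclopropyl member lies 1.9 kcal/mol above that of the methoxymethyl member.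

Now the transition states, starting at C8, the atom that carries the change. Its new partner is C5: C5-C8 at the transition state of the cyclopropyl member, 2.22 Å, is shorter than that bond at the transition state of the methoxymethyl member, 2.29 Å. At the terminal carbon of the alkyne the bond to look at is O3-C6, and there O3-C6 at the transition state of the cyclopropyl member, 2.27 Å, is longer than that bond at the transition state of the methoxymethyl member, 2.23 Å.

By bond order is meant the Wiberg bond order in the IAO basis, at B3LYP-D3(BJ)/def2-SVP. How far has each new bond come? C5-C8 and O3-C6 are about equally far along at the transition state of the methoxymethyl member, and at the transition state of the cyclopropyl member, C5-C8 and O3-C6 are about equally far along. The two members are about the same in the share of its change in bond order that C5-C8 has made and the share of its change in bond order that O3-C6 has made, all at the transition state. Along the path, the transition state is early in both members.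

The step ends at the isoxazoles `COCc1conc1-c1ccccc1F` and `Fc1ccccc1-c1nocc1C1CC1`, and the reaction energy in electronic energy between the separate, relaxed molecules of the two sides at ωB97M-V/def2-TZVP//B3LYP-D3(BJ)/def2-SVP in the gas phase for the cyclopropyl member, -82.9 kcal/mol, is higher than that for the methoxymethyl member, -84.8 kcal/mol.

A second pair of barriers comes from the method used for the geometries: the barrier in electronic energy above the separated molecules at B3LYP-D3(BJ)/def2-SVP in the gas phase for the methoxymethyl member, 8.3 kcal/mol, is lower than that for the cyclopropyl member, 11.3 kcal/mol.

Does the C5-C8 distance at the transition state go along with the barrier in this pair?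

In this pair the lower barrier in electronic energy above the separated molecules at ωB97M-V/def2-TZVP//B3LYP-D3(BJ)/def2-SVP in the gas phase goes with the longer C5-C8 distance at the transition state.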